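State what the step `CC(C)/[N:4]=[CH:2]/[C:7](C)=[C:8](C)[CH3:1]>>CC(C)[NH:4]/[CH:2]=[C:7](/C)[C:8](C)=[CH2:1]` does along its path, from the reactant end to the product end.

Start with the atoms that take part. N4 carries an isopropyl group and is double-bonded to C2, which carries one hydrogen and is also joined to C7. C7 carries a methyl group and is double-bonded to C8. C8 carries a methyl group of its own and is also joined to C1, a second methyl carbon, and H1 is one of the three hydrogens on C1. Read along the chain, the atoms run C1, C8, C7, C2, N4, so the hydrogen that moves travels from one end of this five-atom chain to the other.

Comparing the two sides of the drawing gives the bond changes. H1-N4 forms and H1-C1 breaks. C1-C8 rises to a double bond, and C7-C2 rises to a double bond. C8-C7 drops to a single bond, and C2-N4 drops to a single bond. In the drawn product N4 carries the former H1 and the isopropyl group, and C1 is a methylene end on C8 with two hydrogens. As drawn, from left to right, this step is a [1,5] sigmatropic shift of hydrogen from a methyl group, cis to the imine carbon and facing the lone pair of nitrogen, to the nitrogen of a 1-azadiene, giving a dienamine.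

The structures leave open how high the barrier is and where on the way the transition state lies. What follows is electronic energy at B3LYP-D3(BJ)/def2-SVP in the gas phase, with each barrier counted from the minimum at the reactant end of the path, wherever nothing else is named. Bond orders are Wiberg bond orders in the IAO basis and charges are IAO charges.

Along the path the atom to watch is H1, with its bonds to N4 and C1. At 5% of the stretch of the path in which the bonds change, the electronic energy at B3LYP-D3(BJ)/def2-SVP in the gas phase is 9.1 kcal/mol above the minimum at the reactant end of the path, with H1-N4 at 1.92 Å (bond order 0.06), H1-C1 at 1.10 Å (0.88).

Where does the transition state lie? The transition state comes at 48% of the stretch of the path in which the bonds change.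

Which lengths and bond orders do H1-N4 and H1-C1 have there? At 48% of the stretch of the path in which the bonds change, the electronic energy at B3LYP-D3(BJ)/def2-SVP in the gas phase is 24.2 kcal/mol above the minimum at the reactant end of the path, with H1-N4 at 1.32 Å (bond order 0.45), H1-C1 at 1.39 Å (0.44).

How high is the barrier? The calculation finds a 24.2 kcal/mol barrier above the minimum at the reactant end of the path, in electronic energy at B3LYP-D3(BJ)/def2-SVP in the gas phase. Beside it stands a 28.3 kcal/mol barrier above the minimum at the reactant end of the path, in electronic energy at ωB97M-V/def2-TZVP//B3LYP-D3(BJ)/def2-SVP in the gas phase.

How far have the bond changes come at the transition state? Judged by how far the bond changes have come at the transition state, 52% on average (under 40% early, over 60% late), the transition state is central; the per cent of the stretch says where it lies on the way, which is another measure. The path runs in one stage.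

H1-N4 and H1-C1 are the bonds to read once more. At 96% of the stretch of the path in which the bonds change, the electronic energy at B3LYP-D3(BJ)/def2-SVP in the gas phase is 8.7 kcal/mol above the minimum at the reactant end of the path, with H1-N4 at 1.02 Å (bond order 0.83), H1-C1 at 1.90 Å (0.06).

At 96% of that stretch the path is not yet at its end: the energy there lies 7.1 kcal/mol above the minimum at the product end of the path. The calculation gives a reaction energy of 1.6 kcal/mol between the minima at the two ends of the path, in electronic energy at B3LYP-D3(BJ)/def2-SVP in the gas phase.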